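Start with the groups next to the metal: `[Rh+2:6]<-1<-2<-3<-4([O:3]C(C)=[O:1])(<-[n:2]5c(C([NH:7]c6n[nH]nn6)=O)cc(cc5-c5cccc([cH:4]5)C)C)<-[c]5(C)[c]4(C)[c]1(C)[c]3(C)[c-]25C>>[Rh+2:6]<-1<-2<-3<-45(<-[c]6([c-]1([c]4([c]2(C)[c]36C)C)C)C)(<-[n:2]1c(cc(C)cc1-c1[c:4]5c(C)ccc1)C(=O)[NH:7]c1nn[nH]n1)<-[O:3]=C([OH:1])C` In the starting complex Rh6 bears pentamethylcyclopentadienyl and acetate, and the pyridine nitrogen N2 is bonded to it as well. One neighbour of N2 on the pyridine ring carries an aryl ring, and the other carries an amide whose nitrogen holds H7 and a tetrazole ring. On that aryl ring, C4 bears H4 and stands between the carbon joined to the pyridine and a carbon bearing a methyl group. In kind, the step is a metalation of an aromatic carbon by rhodium, with the proton passed to a bound carboxylate. Where does the proton go? By the drawing, Rh6-C4 and H4-O1 form, and C4-H4 breaks. OrbMol v2 (a neural network potential) yielded both energies and geometries. At the start C4 is within reach of Rh6, a contact that is not drawn. This is a single step of the cycle, from a complex taken as already formed. The whole is a singly charged cation, computed without a counterion. The start is the form with one arm of the carboxylate free, and the cost of reaching it from the chelate is left out.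

The forecaster was handed the drawing, the type of step and a note on the start, with no number. It took the metal for a crowded, electron-poor cationic centre and, with C4 already touching Rh6, judged the start pre-organised, the aryl ring turned towards the metal and the free carbonyl oxygen O1 near H4. From such a contact it looked for a concerted hydrogen transfer through a cyclic arrangement, a step that in its view normally needed only a modest barrier. Features of this complex pushed that barrier up in its reckoning: the new metal-carbon bond drove the methyl beside C4 towards the ring ligand, bringing the biaryl level into a metal-containing ring added strain, and the amide arm beside N2 crowded the centre further. It also reasoned that H7 could bond to an acetate oxygen at the start, stabilising the reactant and weakening O1 as a base. For the end it weighed neutral acetic acid bound through its carbonyl against a strong metal-aryl bond, found them almost cancelling, and let the methyl strain leave the step a little uphill. At the saddle point it pictured the metal-carbon bond almost formed and the carbon-hydrogen bond well stretched, with the hydrogen about midway to O1.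

How far does the metal travel towards C4? Rh6-C4 moves from 2.58 Å through 2.19 Å at the saddle to 2.04 Å. The forecast of 2.21 Å for Rh6-C4 at the transition state ended up 0.02 Å too long. And the bond that breaks? C4-H4 passes from 1.08 Å in the reactant form to 1.35 Å at the saddle point. The guess for C4-H4 at the transition state, 1.34 Å, came out 0.01 Å too short. H4-O1 is 1.29 Å in the transition structure and 0.99 Å in the product form, and the angle C4-H4-O1 is 169° at the saddle. Which acetate oxygen does H7 face along the way? The distance H7···O3 passes from 2.6 Å through 1.8 Å at the saddle to 2.0 Å, and at the saddle point the contact H7···O1 measures 3.4 Å; it is 1.7 Å in the reactant form and 3.4 Å in the product form. And the donors that stay on the metal? Rh6-N2 measures 2.16 Å at the transition state, against 2.22 Å in the reactant form and 2.16 Å in the product form, and Rh6-O3 reads 2.13 Å at the transition state, against 2.08 Å in the reactant form and 2.19 Å in the product form. At the transition state the angle O3-Rh6-C4 comes to 96°, and the angle N2-Rh6-C4 moves from 78° in the transition structure to 79° in the product form.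

OrbMol v2 imitates ωB97M-V/def2-TZVPD; a small network taught at this level on similar steps corrected the electronic energies. What does the step cost? The zero is the first minimum, with gas-phase electronic energy. You pay a climb of 11.8 kcal/mol to the saddle point. The barrier is that of a single starting conformer. On the barrier the forecaster gave 12.5 kcal/mol, which is 0.7 kcal/mol too high. The step ends 2.1 kcal/mol below its start, and you pay 13.9 kcal/mol for the reverse step. Zero-point energy is left out of the electronic energies. On the end minus the start the forecaster named 3.5 kcal/mol, which is 5.6 kcal/mol too high.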